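Here is today's case on the board, and I want you to read it with no computer at hand: `[cH:4]1[cH:7][cH:3][n:1][n:9][cH:10]1.CN(C)/[CH:5]=[CH:11]/C=O>>CN(C)[C@H:5]1[C@@H:3]2[CH:7]=[CH:4][C@@H:10]([N:9]=[N:1]2)[C@@H:11]1C=O`. The forecaster thought of the six-membered ring as a four-atom unit, with C3 and C10 as its two ends. The step drawn here, read from left to right, is a Diels-Alder reaction of an azine with an alkene. Partner A is `[cH:4]1[cH:7][cH:3][n:1][n:9][cH:10]1`, which bears N1, C3, C4, C7, N9 and C10, and partner B is `CN(C)/[CH:5]=[CH:11]/C=O`, which bears C5 and C11.

Now read the drawing with me. N1 and N9 are bonded to each other in the ring, C3 is bonded to N1, and C10 is bonded to N9. In partner B, C5 carries the dimethylamino group and C11 carries the formyl group. What has to change? Two bonds form, C3-C5 and C10-C11. N1-N9 rises to a double bond in the bridge of the product, and C5-C11 drops to a single bond.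

Which end of partner B reaches out more strongly? The forecaster reasoned that electron density would flow from partner B into partner A. It reasoned that the dimethylamino group would push its lone pair through the double bond and make C11 the nucleophilic end. The forecaster expected C11 to reach toward C10 first, because N9 should activate its neighbour C10. At the transition state, C10-C11 should therefore be the shorter of the two forming bonds, and C3-C5 should lag considerably.

And what about the height of the step? The forecaster reasoned that the barrier would have to pay for a partial loss of stabilization in the ring and for twisting partner B. It argued that the donor-acceptor match and the amino group would lower that cost. Finally, how far along the path should you place the transition state? The forecaster expected it to sit midway, since one bond should be largely formed and the other just begun.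

Now you can open the calculation. The saddle point carries a single imaginary frequency of 423i cm-1. In that mode, C10-C11 makes up 59% of the stretching of the two forming bonds in the imaginary mode, and C3-C5 makes up 41% of the stretching of the two forming bonds in the imaginary mode. Along the path the bonds change in one stage.

Take the bond at C10 and look at its length. The optimised structure has C10-C11 at 1.83 Å at the transition state. The forecast of 2.05 Å for C10-C11 was 0.22 Å too long. Turning to the bond at C5, the same structure has C3-C5 at 2.34 Å; the forecast of 2.55 Å for C3-C5 was 0.21 Å too long. And where do these two bonds end up? The finished bicycle has C3-C5 at 1.59 Å at the product end of the path and C10-C11 at 1.56 Å.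

Lengths are one way to look at a bond, and here is another: bond orders are Wiberg bond orders in the IAO basis and charges are IAO charges, at B3LYP-D3(BJ)/def2-SVP. The saddle point shows a bond order of 0.62 for C10-C11 at the transition state and a bond order of 0.29 for C3-C5. Inside the ring you find a bond order of 1.64 for N1-N9, a bond order of 1.26 for C3-N1 and a bond order of 1.11 for N9-C10. In partner B there is a bond order of 1.19 for C5-C11. What do the forming bonds make of their journey? C10-C11 has covered 66% of the way to its product bond order, and C3-C5 has covered 32% of the way to its product bond order. Across the pair, the two forming bonds have made 49% of their change in bond order on average. The calculation also assigns a synchronicity of 0.65 at the transition state. On the position along the path, the blind forecast that the transition state would be central holds: the transition state is central.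

That leaves the energy, and here is the convention: unless something else is named, barriers are counted from the separated molecules and given in electronic energy, in the gas phase, at ωB97M-V/def2-TZVP//B3LYP-D3(BJ)/def2-SVP. Where does the path end? The two sides are separated by a reaction energy of 2.3 kcal/mol between the separate, relaxed molecules of the two sides, in electronic energy at ωB97M-V/def2-TZVP//B3LYP-D3(BJ)/def2-SVP in the gas phase. What does the climb consist of? The 34.9 kcal/mol of electronic energy to distort partner A, the 19.6 kcal/mol of electronic energy to distort partner B and the electronic interaction energy of -27.2 kcal/mol between them add up to the barrier of 27.3 kcal/mol in electronic energy above the separated molecules at B3LYP-D3(BJ)/def2-SVP in the gas phase. So how high is the step? The climb comes out as a barrier that comes to 30.1 kcal/mol above the separated molecules, in electronic energy at ωB97M-V/def2-TZVP//B3LYP-D3(BJ)/def2-SVP in the gas phase. The blind forecast of 25.0 kcal/mol for the barrier in electronic energy above the separated molecules at ωB97M-V/def2-TZVP//B3LYP-D3(BJ)/def2-SVP in the gas phase was 5.1 kcal/mol too low.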